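Question: Describe the step `CC[C:8]#[N+:9][CH2-:3].COC[C:4]#[N:2]>>CC[C:8]1=[N:9][CH2:3][N:2]=[C:4]1COC`, from its bonds to its transition state and barrier.

How long are the two new bonds at the transition state, and how high does the system climb to reach it?

As drawn, from left to right, this step is a 1,3-dipolar cycloaddition of a nitrile ylide to a nitrile.

Partner A is `[CH2-:3][N+:9]#[C:8]CC`, which bears C3, C8 and N9, and partner B is `COC[C:4]#[N:2]`, which bears N2 and C4. In partner A, C8 carries an ethyl group, C3 is a methylene end with the formal negative charge, and N9 holds the formal positive charge. In partner B, C4 carries a methoxymethyl group and is triply bonded to N2. Two bonds form, C8-C4 and C3-N2, and no bond breaks as drawn. The product `CC[C:8]1=[N:9][CH2:3][N:2]=[C:4]1COC` holds a five-membered ring. C4-N2 is drawn triple in partner B and double in the product, and C8-N9 likewise goes from triple in partner A to double in the product.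

Does the path pass through an intermediate on its way to the ring? In the calculation, the path runs in one stage, and the saddle point has a single imaginary frequency of 279i cm-1. Its optimised structure shows C8-C4 at 2.24 Å and C3-N2 at 2.41 Å at the transition state. The new bonds at the other end of the path are a C8-C4 distance of 1.50 Å at the product end of the path and a C3-N2 distance of 1.45 Å.

How far have these bonds come at the saddle point? Bond orders are Wiberg bond orders in the IAO basis and charges are IAO charges, at B3LYP-D3(BJ)/def2-SVP. Here on average the two forming bonds stand at 24% of their change in bond order at the transition state, and the structure has a synchronicity of 0.86 at the transition state. This is an early transition state. What of the bonds already present in the partners? The transition state has C4-N2 with a bond order of 2.60 at the transition state and C3-N9 with a bond order of 1.53.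

The remaining questions concern energies. Barriers are counted from the complex of the two partners; unless something else is named they are given in enthalpy, in the gas phase, at ωB97M-V/def2-TZVP//B3LYP-D3(BJ)/def2-SVP.

Which partner gives electrons to the other? Between the separate partners, the gap from the HOMO of partner A to the LUMO of partner B at B3LYP-D3(BJ)/def2-SVP, 5.4 eV, is smaller than the gap from the HOMO of partner B to the LUMO of partner A at B3LYP-D3(BJ)/def2-SVP, 7.9 eV. On the way to the saddle point, partner A has given up 0.19 e of charge at the transition state.

How high is the climb? The calculation arrives at a barrier in enthalpy above the complex of the two partners at ωB97M-V/def2-TZVP//B3LYP-D3(BJ)/def2-SVP in the gas phase that comes to 9.6 kcal/mol.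

And where does the step end? The ring closes with a reaction energy in enthalpy between the minima at the two ends of the path at ωB97M-V/def2-TZVP//B3LYP-D3(BJ)/def2-SVP in the gas phase that comes to -57.9 kcal/mol.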